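`O=[C:8]([N:9]=[N+:3]=[N-:2])[C:5]1(C2CC2)CCCC1>>[N:2]#[N:3].O=[C:8]=[N:9][C:5]1(C2CC2)CCCC1`

`CC[C:5]1([C:8](=O)[N:9]=[N+:3]=[N-:2])CCCC1>>CC[C:5]1([N:9]=[C:8]=O)CCCC1.[N:3]#[N:2]`

One class holds both reactions shown: taken from left to right as drawn, either one is a Curtius rearrangement.

Both reactions share a saturated five-membered carbon ring, one atom of which bears two substituents. The left-hand side of each is one molecule, an acyl azide: ring atom C5 is bonded to the carbonyl carbon C8, C8 to N9, and N9 to the chain N3 and N2, with a formal positive charge on N3 and a formal negative charge on N2. The right-hand side of each is two molecules, an isocyanate and dinitrogen. In the isocyanate, C5 is bonded to N9 and N9 to C8, which carries the oxygen. In the dinitrogen, N2 and N3 are joined by a triple bond and bear no charge. The new bond on the right-hand side is C5-N9. C5-C8 and N9-N3 are gone. C8-N9 rises to a double bond, and N3-N2 rises to a triple bond. The one group changed is the second substituent on C5: a cyclopropyl group in the cyclopropyl member, an ethyl group in the ethyl member. On the left-hand side it sits on C5, an atom whose bonds change, next to C8. On the right-hand side it sits on the same atom, next to N9.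

Reaction energies are ranked with their signs, the more negative being the lower, and not ranked at 1.0 kcal/mol or less apart; the four numbers rest on the structures optimised at B3LYP-D3(BJ)/def2-SVP, on which the harmonic frequencies are computed at the same level; right-hand side less left-hand side, taken between the separate, relaxed molecules of the two sides: that is either member's reaction energy; the level B3LYP-D3(BJ)/def2-SVP and the gas phase are common to the four reaction energies; in the zero-point-corrected energy each molecule's electronic energy is raised by the zero-point energy of its harmonic vibrations.

In electronic energy the reaction energy of the cyclopropyl member is -47.5 kcal/mol and that of the ethyl member -45.8 kcal/mol; the two differ by 1.7 kcal/mol, with the cyclopropyl member the lower.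

For the reaction energy in the zero-point-corrected energy the calculation returns -50.2 kcal/mol for the cyclopropyl member and -48.4 kcal/mol for the ethyl member; the cyclopropyl member's reaction energy is the lower of the two, by 1.8 kcal/mol.

The difference, the ethyl member's reaction energy less the cyclopropyl member's, is itself a reaction energy: that of a formal exchange, the ethyl member's reaction run forwards and the cyclopropyl member's run backwards.

From electronic energy to the zero-point-corrected energy, -2.7 kcal/mol is the shift of the cyclopropyl member's reaction energy and -2.6 kcal/mol that of the ethyl member's; the difference was +1.7 kcal/mol and becomes +1.8 kcal/mol: a change of 0.1 kcal/mol.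

For 297 pairs from 203 reactions of the class, by size, reaction energies shift by 2.6 kcal/mol in the median and differences change by 0.1 kcal/mol; eight in ten differences change by no more than 0.2 kcal/mol; 148 pairs can be ranked in electronic energy, and in the zero-point-corrected energy the ranking is unchanged in 138, reversed in none and lost, as too close, in 10; that count includes this pair.

If the pair is a new one of this class, the difference in electronic energy serves as the estimate in the zero-point-corrected energy, to within 0.2 kcal/mol eight times out of ten; of the 148 ranked pairs the ranking survives in 138; one reaction energy alone shifts by 2.6 kcal/mol in the median, at least double the 0.1 kcal/mol of a difference; agreement between the two settings is counted; the accuracy of the harmonic treatment is a separate matter.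

Carried over unchanged, this pair's difference would be off by 0.1 kcal/mol, within the 0.2 kcal/mol allowed; and the cyclopropyl member keeps the lower reaction energy from electronic energy to the zero-point-corrected energy.

How often such an estimate holds was counted on some computed cases of the class; for further cases it may hold less often.

For steps of this kind the more reliable ωB97M-V/def2-TZVP puts the electronic reaction energy about 9 kcal/mol lower than B3LYP-D3(BJ)/def2-SVP does.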